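`C[CH:4]([CH3:6])[C:8](N)(N)[O:5]N`

Let us put the four bonds on the board. C8-C6 forms and C4-O5 forms; C4-C6 breaks and C8-O5 breaks. Which other reactions change these same four bonds, and what do they tell us about this one before we look at its own number? We hold that question until we have read the structures.

The reactant is `C[CH:4]([CH3:6])[C:8](N)(N)[O:5]N`. C4 is a carbon with one hydrogen, bearing the methyl carbon C6 and a second methyl group, and it is bonded to C8. C8 carries two amino groups and the oxygen O5, and O5 carries an amino group of its own. The product is `C[C@@H:4]([O:5]N)[C:8](N)(N)[CH3:6]`. Now O5, with its nitrogen, sits on C4, and C6 sits on C8, which keeps its two amino groups. The bond between C4 and C8 is there on both sides of the arrow. What we have drawn is a swap across that bond: a methyl group goes one way, the aminooxy group goes the other. The reacting atoms C4, C6, C8 and O5 form a ring of four atoms at the transition state.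

How high is the climb for such a swap in one step? We need a convention to speak of energies: unless something else is named, an energy here is an electronic energy at ωB97M-V/def2-TZVP on geometries from B3LYP-D3(BJ)/def2-SVP in the gas phase, and a barrier is counted from the minimum at the reactant end of the path. For this reaction the calculation finds a barrier of 89.7 kcal/mol in electronic energy above the minimum at the reactant end of the path at ωB97M-V/def2-TZVP//B3LYP-D3(BJ)/def2-SVP in the gas phase. Between the two ends of the path we get a reaction energy of 5.3 kcal/mol in electronic energy between the minima at the two ends of the path at ωB97M-V/def2-TZVP//B3LYP-D3(BJ)/def2-SVP in the gas phase.

Now back to the question we opened with.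

What makes these reactions one class: C8-C6 and C4-O5 form, and C4-C6 and C8-O5 break; one reactant molecule; the RGD1 data set, computed anew at B3LYP-D3(BJ)/def2-SVP. Nothing else is shared by rule. The numbers of the class are counted over the 57 reactions of this class from the RGD1 data set that we have computed anew, each with a path of our own that joins its two ends.

Where do these barriers lie? In the middle of the distribution stands a median barrier of the class of 86.7 kcal/mol in electronic energy above the minimum at the reactant end of the path, and toward its bottom edge a 10th-percentile barrier of the class of 81.9 kcal/mol. For the energy between the ends, the card has a median reaction energy of the class of -4.1 kcal/mol in electronic energy. That median barrier is our anchor; it is a median of the set and not this reaction's barrier.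

What does the card say for our case when our case is taken out of the count? Here the class card's estimate of 86.6 kcal/mol for the barrier in electronic energy above the minimum at the reactant end of the path at ωB97M-V/def2-TZVP//B3LYP-D3(BJ)/def2-SVP in the gas phase, made without this reaction, came out 3.1 kcal/mol too low. How good is this way of estimating across the set? The count over the set yields a mean absolute error of 4.1 kcal/mol for the card's own estimate of the barrier in electronic energy (the median of the other members), each member left out in turn.

The lengths remain. How stretched is the four-atom ring at the saddle point? The optimised structure has 2.24 Å for C8-C6 and 2.04 Å for C4-O5 and 2.20 Å for C4-C6 and 2.46 Å for C8-O5 at the transition state. We can hold the card against these bond by bond. For the migrating carbon, the class card's estimate of 2.15 Å for C8-C6 at the transition state, made without this reaction, came out 0.09 Å too short, and the class card's estimate of 2.23 Å for C4-C6 at the transition state, made without this reaction, came out 0.03 Å too long. The spread of the set for that breaking bond runs from a 10th-percentile C4-C6 length of 2.06 Å at the transition states of the class to a 90th-percentile C4-C6 length of 2.37 Å. For the oxygen, the class card's estimate of 2.39 Å for C4-O5 at the transition state, made without this reaction, came out 0.35 Å too long, and the class card's estimate of 2.17 Å for C8-O5 at the transition state, made without this reaction, came out 0.29 Å too short. On the side of the set sits a 10th-percentile C8-O5 length of 1.93 Å at the transition states of the class.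

Which of the four changes has come furthest? To speak of that we need a measure: the bond orders are of Wiberg's kind, in the IAO basis, at B3LYP-D3(BJ)/def2-SVP. Among the two breaking bonds, at the transition state, C4-C6 is less advanced than C8-O5. On the oxygen's own journey, C8-O5 is further along than C4-O5 at the transition state, and on the methyl carbon's, at the transition state, C8-C6 is less advanced than C4-C6. As for the place of the saddle point on the path, the transition state is central.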